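Look at this step with me: `Cc1cccc([C:5]#[N+:3][S-:8])c1.Cl[C:6]#[CH:4]>>Cc1cccc(-[c:5]2[n:3][s:8][c:6](Cl)[cH:4]2)c1`. Start where the forecaster started. The forecaster thought of a linear three-atom dipole here, with carbon C5 at one end and sulfur S8 at the other.

The step drawn here, read from left to right, is a 1,3-dipolar cycloaddition of a nitrile sulfide to an alkyne. Partner A is `Cc1cccc([C:5]#[N+:3][S-:8])c1`, which bears N3, C5 and S8, and partner B is `[CH:4]#[C:6]Cl`, which bears C4 and C6. What can you read off the drawing for yourself? The product has a five-membered ring. Two bonds form, C5-C4 and S8-C6, and C6 keeps its chlorine.

How high should the barrier be? The forecaster reasoned that both partners were reactive. It reasoned that the product would gain stabilisation as its ring closed. It expected a strongly exothermic reaction, so it guessed a low barrier above the complex of the two partners.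

What about the distances at the transition state? The forecaster guessed a forming distance for C5-C4. S8-C6 should sit further out, given the large radius of sulfur and its long equilibrium bond.

And the look of the transition state? Both bonds should stay far from their final lengths, and the alkyne should be only slightly bent, so the transition state should be early.

Keep that forecast in your head, and now open the calculation, one question at a time. Before any energy, you need the convention: what follows is electronic energy at ωB97M-V/def2-TZVP on geometries from B3LYP-D3(BJ)/def2-SVP in the gas phase wherever nothing else is named, with each barrier counted from the complex of the two partners.

What kind of route is this? The path has a single stage, and its saddle point carries a single imaginary frequency of 390i cm-1. Between the two ends you find a -86.5 kcal/mol reaction energy in electronic energy between the minima at the two ends of the path at ωB97M-V/def2-TZVP//B3LYP-D3(BJ)/def2-SVP in the gas phase.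

What goes into the cost of reaching the saddle point? The 11.9 kcal/mol of electronic energy to distort partner A, the 9.0 kcal/mol of electronic energy to distort partner B and the electronic interaction energy of -12.4 kcal/mol between them add up to the barrier of 8.5 kcal/mol in electronic energy above the separated molecules at B3LYP-D3(BJ)/def2-SVP in the gas phase. And the height from the complex? The calculation arrives at a barrier in electronic energy above the complex of the two partners at ωB97M-V/def2-TZVP//B3LYP-D3(BJ)/def2-SVP in the gas phase that comes to 16.0 kcal/mol. The blind forecast of 10.0 kcal/mol for the barrier in electronic energy above the complex of the two partners at ωB97M-V/def2-TZVP//B3LYP-D3(BJ)/def2-SVP in the gas phase lies 6.0 kcal/mol under the calculated value.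

Now look at the new bonds at the saddle point. One contact joins the two carbons, and the optimised structure has C5-C4 at 2.32 Å at the transition state. The forecast of 2.25 Å for C5-C4 is 0.07 Å shorter than the calculated value and counts as a hit. On the sulfur side you read S8-C6 at 2.76 Å. The forecast of 2.55 Å for S8-C6 is 0.21 Å shorter than the calculated value. Where do these two contacts end up? The product end has C5-C4 at 1.44 Å at the product end of the path and S8-C6 at 1.74 Å.

To follow the electrons you need one more definition: by bond order is meant the Wiberg bond order in the IAO basis, by charge the IAO charge, at B3LYP-D3(BJ)/def2-SVP. Which way does charge go? Partner A has given up 0.08 e of charge at the transition state, and partner B has taken up 0.08 e of charge at the transition state. Sulfur is the atom to watch, and the calculation places S8 with a charge of -0.09 e at the reactant end of the path and S8 with a charge of 0.04 e at the transition state.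

And the frontier orbitals? Partner A brings the HOMO of partner A at -5.7 eV at B3LYP-D3(BJ)/def2-SVP and the LUMO of partner A at -1.9 eV at B3LYP-D3(BJ)/def2-SVP. Partner B brings the HOMO of partner B at -7.5 eV at B3LYP-D3(BJ)/def2-SVP and the LUMO of partner B at 0.9 eV at B3LYP-D3(BJ)/def2-SVP. Set them against each other and you have this: the gap from the HOMO of partner A to the LUMO of partner B at B3LYP-D3(BJ)/def2-SVP, 6.6 eV, is larger than the gap from the HOMO of partner B to the LUMO of partner A at B3LYP-D3(BJ)/def2-SVP, 5.7 eV.

Turn now to the bonds that the partners bring along. The saddle point carries a bond order of 2.17 for C5-N3 at the transition state and a bond order of 2.58 for C4-C6.

How far have the new bonds come? The bond order of C5-C4 at the transition state, 0.22, and that of S8-C6, 0.21, are about the same. On average the two forming bonds stand at 18% of their change in bond order at the transition state, with a synchronicity of 0.99 at the transition state. Go back to the imaginary mode for a moment: of the stretching of the two forming bonds in the imaginary mode, C5-C4 makes up 68%. At the transition state, C5-C4 and S8-C6 are about equally far along.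

The blind forecast that the transition state would be early holds: the transition state is early.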